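`CN(C)c1ccccc1C[S@@+:4]([O-])[c:3]1nc[cH:1][n:6]1-[c:9]1[c:7]2[cH:2]cccc2cc[n:8]1`

An imidazole ring and an isoquinoline stand at the two ends of N6-C9, joined by that single bond alone, and the imidazole ring also carries the sulfur S4, which holds an oxygen and a benzyl arm whose benzene ring has a dimethylamino group on the carbon beside the methylene: `CN(C)c1ccccc1C[S@@+:4]([O-])[c:3]1nc[cH:1][n:6]1-[c:9]1[c:7]2[cH:2]cccc2cc[n:8]1`.

No bond forms or breaks: this is a biaryl-type turn through the plane. Around N6-C9, C3 bears a sulfur substituent, C1 bears a hydrogen, C7 belongs to a fused ring and N8 is bare. Both geometries and energies were taken from OrbMol v2, a neural network potential.

Two hydrogens are named after the carbons that bear them: H1 on the imidazole ring and H2 on the carbon bonded to C7, in the benzo ring of the isoquinoline. The drawing gives connections only, and it leaves the course of the turn open. As the rings pass through a common plane, which atom of one ring goes by which atom of the other? How far apart do the ring planes stand at the start of the turn, at its saddle and at its end? How near does the sulfur come to the bare nitrogen, and how near do H1 and H2 come to each other? Do the bond N6-C9 and the angle at C9 give way during the passage? What does the passage cost, and how do the two end forms compare in energy?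

The potential aims to copy ωB97M-V in def2-TZVPD. The first answer concerns the sense of the passage. At the saddle point C3 faces N8 and C1 faces C7. In the form it leaves the angle between the two ring planes is about 45°, at the transition state 3°, in the form it reaches about 60°. The torsion angle C3-N6-C9-C7 measures -175° in the transition state.

The ring edges meet at a pair of contacts. Where C3 passes N8, the nearest approach is S4···N8 at 2.73 Å. Where C1 passes C7, H1···H2 closes to 1.69 Å at the saddle. The link between the rings is read from an angle and a bond. The angle N6-C9-N8 is 115° in the form it leaves, 111° at the saddle and 116° in the form it reaches. In the form it leaves N6-C9 is 1.42 Å, at the transition state 1.42 Å, in the form it reaches 1.43 Å.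

The energies remain. The zero is the starting minimum, with gas-phase electronic energy. The turn crosses a saddle point 7.2 kcal/mol above the start. The barrier comes from a single initial conformer. The end lies at 0.4 kcal/mol against the start, which counts as level. The passage with C3 facing C7 was not computed.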